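What exactly do people mean by the barrier of this step, and how high is it?

Start with the drawing: `F[C:6][F:3].CC[C:7]#[C:2]CC(=O)OC>>CC[C:7]1=[C:2](CC(=O)OC)[C:6]1(F)[F:3]`. C6 carries two fluorines and nothing else. C7 and C2 are the two carbons of the triple bond; C7 bears an ethyl group, and C2 bears a methylene that leads on to the ester group. The bonds C6-C7 and C6-C2 form, and C7-C2 drops to a double bond. As drawn, from left to right, this step is an addition of a singlet carbene to an alkyne (a cyclopropene forms).

What could one say from those groups alone? The forecaster reasoned that the fluorine lone pairs would donate into the empty orbital of the carbene and make it a weak electrophile. Its additions should have a real barrier to climb. The ethyl group and the methylene should raise the filled orbital of the alkyne slightly. The ester group should pull only mildly across its one saturated carbon. An alkyne was expected to be a poorer partner than an alkene because its filled orbital should lie lower. The forecaster argued that two new carbon-carbon single bonds would outweigh the one pi bond lost. It thought the small ring and the lost fluorine stabilisation of the free carbene would temper that gain.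

Now to your question, with one convention settled beforehand: what follows is electronic energy at ωB97M-V/def2-TZVP on geometries from B3LYP-D3(BJ)/def2-SVP in the gas phase, with each barrier counted from the separated molecules, wherever nothing else is named. The saddle point stands at a barrier of 7.0 kcal/mol in electronic energy above the separated molecules at ωB97M-V/def2-TZVP//B3LYP-D3(BJ)/def2-SVP in the gas phase. The blind forecast of 13.0 kcal/mol for the barrier in electronic energy above the separated molecules at ωB97M-V/def2-TZVP//B3LYP-D3(BJ)/def2-SVP in the gas phase lies 6.0 kcal/mol over the calculated value.

That is one of several correct numbers for the same saddle point, so take the kinds of energy in turn. Next comes a barrier of 7.9 kcal/mol in electronic energy with zero-point energy above the separated molecules at ωB97M-V/def2-TZVP//B3LYP-D3(BJ)/def2-SVP in the gas phase. After that stands a barrier of 7.4 kcal/mol in enthalpy above the separated molecules at ωB97M-V/def2-TZVP//B3LYP-D3(BJ)/def2-SVP in the gas phase. The free energy of activation is the gap in free energy between the saddle point and the starting state, the quantity that enters the rate constant. For this quantity the calculation has a barrier of 19.0 kcal/mol in free energy (harmonic, 1 atm) above the separated molecules at ωB97M-V/def2-TZVP//B3LYP-D3(BJ)/def2-SVP in the gas phase. Another treatment of the low modes yields a barrier of 19.8 kcal/mol in free energy (low modes after Grimme, 1 atm) above the separated molecules at ωB97M-V/def2-TZVP//B3LYP-D3(BJ)/def2-SVP in the gas phase. A change of standard state leads to a barrier of 17.1 kcal/mol in free energy (harmonic, 1 M) above the separated molecules at ωB97M-V/def2-TZVP//B3LYP-D3(BJ)/def2-SVP in the gas phase. Both changes at once lead to a barrier of 17.9 kcal/mol in free energy (low modes after Grimme, 1 M) above the separated molecules at ωB97M-V/def2-TZVP//B3LYP-D3(BJ)/def2-SVP in the gas phase.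

The starting point is a choice as well. The count can also begin at the minimum at the reactant end of the path, where the two partners lie together. From there the saddle point stands at a barrier of 11.0 kcal/mol in electronic energy above the complex of the two partners at ωB97M-V/def2-TZVP//B3LYP-D3(BJ)/def2-SVP in the gas phase. Beside it stands a barrier of 12.1 kcal/mol in free energy (low modes after Grimme, 1 atm) above the complex of the two partners at ωB97M-V/def2-TZVP//B3LYP-D3(BJ)/def2-SVP in the gas phase.

Where does the step lead? The step has a reaction energy that comes to -49.3 kcal/mol in electronic energy between the minima at the two ends of the path at ωB97M-V/def2-TZVP//B3LYP-D3(BJ)/def2-SVP in the gas phase. The geometry method gives a reaction energy that comes to -53.2 kcal/mol in electronic energy between the minima at the two ends of the path at B3LYP-D3(BJ)/def2-SVP in the gas phase. The calculation finds a reaction energy that comes to -53.3 kcal/mol in electronic energy between the separate, relaxed molecules of the two sides at ωB97M-V/def2-TZVP//B3LYP-D3(BJ)/def2-SVP in the gas phase. The blind forecast of -33.0 kcal/mol for the reaction energy in electronic energy between the separate, relaxed molecules of the two sides at ωB97M-V/def2-TZVP//B3LYP-D3(BJ)/def2-SVP in the gas phase lies 20.3 kcal/mol over the calculated value.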